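Start with what sits at the reacting atoms in `[CH:2]#[N+:9][CH2-:7].CC(C)(C)OC[C:8]#[CH:6]>>CC(C)(C)OC[C:8]1=[CH:6][CH2:7][N:9]=[CH:2]1`. The step drawn here, read from left to right, is a 1,3-dipolar cycloaddition of a nitrile ylide to an alkyne. What does the ylide bring? C2 carries one hydrogen and a triple bond to N9, and N9 bears the formal positive charge. C7, the other neighbour of N9, is a methylene end with the formal negative charge. And the alkyne? C6 is its terminal carbon, with one hydrogen, while C8 carries the tert-butoxymethyl group, a methylene linked through oxygen to a tert-butyl group. Which bonds must change? Two bonds form: C2-C8 joins the hydrogen-bearing end of the ylide to the substituted alkyne carbon, and C7-C6 joins the methylene end to the terminal alkyne carbon. What is new in the product? A five-membered ring of C2, C8, C6, C7 and N9, free of formal charges, with a double bond between C8 and C6 and another between N9 and C2. On geometries from B3LYP-D3(BJ)/def2-SVP throughout: electronic energies in the gas phase, with barriers from the separated molecules. 9.9 kcal/mol at B3LYP/def2-SVP, 4.9 kcal/mol at B3LYP-D3(BJ)/def2-SVP: this step's barrier moves by -5.0 kcal/mol between the two. Of its class 143 steps are computed alike: for them that move has a median of -6.3 kcal/mol, and eight of ten lie between -9.1 kcal/mol and -5.2 kcal/mol: this step lies over the upper end of that span. The barrier at B3LYP-D3(BJ)/def2-SVP of a next step computed alike is estimated by its barrier at B3LYP/def2-SVP with the class's median added, give or take 2.8 kcal/mol: in the class itself that held for eight of ten or more of the steps. With nothing added this step's barriers at B3LYP/def2-SVP and at B3LYP-D3(BJ)/def2-SVP lie 5.0 kcal/mol apart; the sum with the median, 3.6 kcal/mol, is 1.3 kcal/mol off, within the allowance; that allowance is the span's longer side from the median: a step can lie beyond the end nearer the median and within the allowance. The 143 steps counted do not include this step.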